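`[H]/N=[C:2](\C[C:8](CC)=[O:6])[C:1](=O)[OH:3]`

Notes to self on the decarboxylation step. Start with the ring of atoms in which the bonds change: C2, C1, O3, H3, O6 and C8 make up a ring of six reacting atoms at the saddle point. The whole step is `[H]/N=[C:2](\C[C:8](CC)=[O:6])[C:1](=O)[OH:3]>>[H]/N=[C:2]1\C[C:8]1(CC)[OH:6].O=[C:1]=[O:3]`.

Reading the reactant `[H]/N=[C:2](\C[C:8](CC)=[O:6])[C:1](=O)[OH:3]` as drawn: C2 is the imine carbon. It carries the carboxyl carbon C1, and through one methylene group it is linked to the ketone carbon C8. O3 is the hydroxyl oxygen of the acid and holds H3. O6 is the ketone oxygen on C8, which also bears the ethyl group.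

What has to happen? C1-C2 breaks, and that releases C1 with its two oxygens as `O=[C:1]=[O:3]`. O3-H3 breaks and O6-H3 forms, so the acid proton ends up on what was the ketone oxygen. C8-C2 forms. C2 and C8 already share the methylene carbon as a neighbour, so this new bond closes a three-membered carbon ring in the product `[H]/N=[C:2]1\C[C:8]1([OH:6])CC`. Alongside, C1-O3 rises to a double bond and C8-O6 drops to a single bond. Count for later: two bonds form, two break.

The open questions for these notes: how high is the barrier for this step, and by how much does the number move when the same structures are handed to another level? And where does the product side lie relative to the reactant?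

Convention, said one time for everything below: the level is B3LYP-D3(BJ)/def2-SVP in the gas phase and the energies are given in electronic energy, unless something else is named; a barrier is counted from the minimum at the reactant end of the path.

Barriers to start with: keeping the structures of the saddle point and of the minima on both sides as B3LYP-D3(BJ)/def2-SVP gave them, the barrier in electronic energy above the minimum at the reactant end of the path in the gas phase is 60.6 kcal/mol at B3LYP-D3(BJ)/def2-SVP, 62.5 kcal/mol at M06-2X/def2-TZVP and 64.1 kcal/mol at ωB97M-V/def2-TZVP.

Now the reaction energies, in the same order of levels. The geometry's own level yields a reaction energy of 17.7 kcal/mol in electronic energy between the minima at the two ends of the path at B3LYP-D3(BJ)/def2-SVP in the gas phase. Next in line is a reaction energy of 13.9 kcal/mol in electronic energy between the minima at the two ends of the path at M06-2X/def2-TZVP//B3LYP-D3(BJ)/def2-SVP in the gas phase. The third entry is a reaction energy of 16.5 kcal/mol in electronic energy between the minima at the two ends of the path at ωB97M-V/def2-TZVP//B3LYP-D3(BJ)/def2-SVP in the gas phase.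

Finally the shifts of the barrier against the geometry's own level. For the second level in the row, going from B3LYP-D3(BJ)/def2-SVP to M06-2X/def2-TZVP//B3LYP-D3(BJ)/def2-SVP, in electronic energy in the gas phase, raises the barrier, counted from the minimum at the reactant end of the path, by 1.9 kcal/mol. For the third, going from B3LYP-D3(BJ)/def2-SVP to ωB97M-V/def2-TZVP//B3LYP-D3(BJ)/def2-SVP, in electronic energy in the gas phase, raises the barrier, counted from the minimum at the reactant end of the path, by 3.6 kcal/mol.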